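The bonds to be made and broken can be read from the reaction as drawn, `C1CC([C:7]2([N+:6](=[O:8])[O-:3])CC[CH2:2]2)C1>>[O:8]=[N:6][OH:3].C1CC([C:7]2=[CH:2]CC2)C1`: H2-O3 forms, H2-C2 breaks and C7-N6 breaks. As drawn, from left to right, this step is a five-centre loss of nitrous acid from a nitroalkane. The reactant is built on a cyclobutane ring in which C7 and C2 are neighbours, with two further methylene carbons in the ring. C7 is a quaternary carbon: besides its two ring bonds, it bears a cyclobutyl group and the nitro group, attached through N6. In the nitro group, N6 carries the formal positive charge, O8 is joined to N6 by a double bond, and O3, joined to N6 by a single bond, carries the formal negative charge. C2 is a ring methylene carbon, and H2 is one of its two hydrogens. One product is nitrous acid, `[O:8]=[N:6][OH:3]`, in which O3 bears the former H2 and neither N6 nor O3 carries a formal charge. C2-C7 rises to a double bond in the other product, the cyclobutene `[CH:2]1=[C:7](C2CCC2)CC1`, where C2 bears one hydrogen. Counted from the reactant at its lowest located minimum: electronic energies, gas phase, geometries from B3LYP-D3(BJ)/def2-SVP throughout. The barrier of this step: 51.0 kcal/mol at M06-2X/def2-TZVP; 49.5 kcal/mol at ωB97M-V/def2-TZVP; the move, -1.5 kcal/mol. For that change the class's median is -1.5 kcal/mol over 94 steps computed alike; eight of ten lie between -1.8 kcal/mol and -1.0 kcal/mol; this step lies inside that span. An estimate for a next step of the class computed alike: its barrier at M06-2X/def2-TZVP and the class's median on top, 0.5 kcal/mol either way, for the barrier at ωB97M-V/def2-TZVP; eight of ten or more of the counted steps bear that out. Taken as it is, this step's barrier at M06-2X/def2-TZVP misses the one at ωB97M-V/def2-TZVP by 1.5 kcal/mol; counting the median in, the sum is 49.5 kcal/mol, the distance 0.0 kcal/mol: within the allowance. None of the 94 steps counted is this step.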